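I read the structures before anything else. The reactant is `C[C@@:7]([N+](=O)[O-])([CH2:4][CH:1]=[CH2:8])[CH:2]=[CH2:3]`. C7 is a quaternary carbon. It carries a methyl group, a nitro group, a vinyl arm through C2 and C3, and an allyl arm through C4, C1 and C8. Two terminal alkene carbons, C3 and C8, sit at the open ends of a chain of six atoms that runs through C7.

Now the product, `C/[C:7]([N+](=O)[O-])=[CH:2]/[CH2:3][CH2:8][CH:1]=[CH2:4]`. C8-C3 forms. C4-C7 breaks. C7-C2 rises to a double bond, and C2-C3 drops to a single bond. C1-C4 rises to a double bond, and C8-C1 drops to a single bond. The nitro group and the methyl group stay on C7, which is now an alkene carbon. At the transition state the reacting atoms form a ring of six atoms, in the boat shape.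

How high is this saddle point? And does the answer depend on what I count, and from where? I fix the convention: barriers are counted from the reactant at its lowest located minimum; unless something else is named they are given in electronic energy, in the gas phase, at ωB97M-V/def2-TZVP//B3LYP-D3(BJ)/def2-SVP.

For the climb the calculation finds a barrier of 46.4 kcal/mol in electronic energy above the reactant at its lowest located minimum at ωB97M-V/def2-TZVP//B3LYP-D3(BJ)/def2-SVP in the gas phase.

Next, the kind of energy. Zero-point energy is the vibrational energy that a molecule keeps even in its lowest vibrational state. With that term included I get a barrier of 45.3 kcal/mol in electronic energy with zero-point energy above the reactant at its lowest located minimum at ωB97M-V/def2-TZVP//B3LYP-D3(BJ)/def2-SVP in the gas phase. On to enthalpy: going from electronic energy to enthalpy at B3LYP-D3(BJ)/def2-SVP in the gas phase lowers the barrier, counted from the reactant at its lowest located minimum, by 1.6 kcal/mol. The number itself is a barrier of 44.8 kcal/mol in enthalpy above the reactant at its lowest located minimum at ωB97M-V/def2-TZVP//B3LYP-D3(BJ)/def2-SVP in the gas phase. Then free energy: going from electronic energy to free energy (harmonic, 1 atm) at B3LYP-D3(BJ)/def2-SVP in the gas phase moves the barrier, counted from the reactant at its lowest located minimum, by 0.2 kcal/mol, which counts as about the same. What if the low modes are treated after Grimme? The result is a barrier of 46.1 kcal/mol in free energy (low modes after Grimme, 1 atm) above the reactant at its lowest located minimum at ωB97M-V/def2-TZVP//B3LYP-D3(BJ)/def2-SVP in the gas phase.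

Now the starting point. The path from the saddle point ends at a reactant minimum of its own. Counted from there, the computed value is a barrier of 43.1 kcal/mol in electronic energy above the minimum at the reactant end of the path at ωB97M-V/def2-TZVP//B3LYP-D3(BJ)/def2-SVP in the gas phase.

One item remains, the standard state. There the climb comes out as a barrier of 46.7 kcal/mol in free energy (harmonic, 1 M) above the reactant at its lowest located minimum at ωB97M-V/def2-TZVP//B3LYP-D3(BJ)/def2-SVP in the gas phase.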